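Frontier orbital energies are a natural entry to the step `CCO[c:9]1nc[cH:4][n:5][n:2]1.c1cc(C[C:1]#[CH:6])co1>>CCO[c:9]1nc[cH:4][c:1](Cc2ccoc2)[cH:6]1.[N:5]#[N:2]`, in which partner A is `CCO[c:9]1nc[cH:4][n:5][n:2]1`, which bears N2, C4, N5 and C9, and partner B is `[CH:6]#[C:1]Cc1ccoc1`, which bears C1 and C6. Partner A has the HOMO of partner A at -6.5 eV at B3LYP-D3(BJ)/def2-SVP and the LUMO of partner A at -2.1 eV at B3LYP-D3(BJ)/def2-SVP. Partner B, for its part, has the HOMO of partner B at -6.3 eV at B3LYP-D3(BJ)/def2-SVP and the LUMO of partner B at 0.2 eV at B3LYP-D3(BJ)/def2-SVP. Which occupied orbital lies closer to the empty orbital of the other partner? The gap from the HOMO of partner B to the LUMO of partner A at B3LYP-D3(BJ)/def2-SVP, 4.2 eV, is smaller than the gap from the HOMO of partner A to the LUMO of partner B at B3LYP-D3(BJ)/def2-SVP, 6.7 eV.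

The step drawn here, read from left to right, is a Diels-Alder reaction of a triazine or pyridazine with an alkyne in which dinitrogen leaves in the same kinetic step. From the saddle point the path followed at this level leads down to the aromatic ring and dinitrogen; at the bicyclic adduct's geometry, far below the saddle point, it crosses a nearly flat shelf, falling only a little, without stopping at a minimum: on this path cycloaddition and loss of dinitrogen are one step.

Consider what the drawn structures require. Partner A is a six-membered ring holding three nitrogen atoms, and N2 and N5 are neighbours in it. The ethoxy group stands on C9, which lies between N2 and the third ring nitrogen, whereas C4 carries a hydrogen atom. In partner B, C6 is the alkyne carbon with a hydrogen atom, and C1 bears the methylene link to the furan ring. Two bonds form, C9-C6 and C4-C1. Two bonds break, C9-N2 and N5-C4, and this releases N2 and N5 as dinitrogen. Several questions are open. Do the two new bonds develop at one pace, given the different groups at their ends? How far have the two ring bonds changed when the new bonds are still long? And which partner supplies electrons?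

The optimised saddle point has 2.12 Å for C9-C6 and 2.11 Å for C4-C1 and 1.39 Å for C9-N2 and 1.38 Å for N5-C4 at the transition state. The reactant ring has a C9-N2 distance of 1.34 Å at the reactant end of the path and an N5-C4 distance of 1.33 Å. Which bonds carry the motion across the saddle point, which has a single imaginary frequency of 547i cm-1? Of the stretching of the four forming and breaking bonds in the imaginary mode, C9-C6 makes up 46%, and of the stretching of the four forming and breaking bonds in the imaginary mode, C4-C1 makes up 51%.

Bond orders are Wiberg bond orders in the IAO basis and charges are IAO charges, at B3LYP-D3(BJ)/def2-SVP. How far has each new bond come? C9-C6 stands at 27% of its change in bond order at the transition state, and C4-C1 stands at 28% of its change in bond order. C4-C1 and C9-C6 are about equally far along at the transition state, and along the path C4-C1 and C9-C6 change together. The ring bonds are the next question: C9-N2 stands at 15% of its change in bond order at the transition state, and N5-C4 stands at 17% of its change in bond order. Along the path C9-N2 and N5-C4 change together. Comparing the two kinds of bond, along the path C9-C6 changes before C9-N2, and along the path N5-C4 lags behind C4-C1. The path runs in two stages through a single transition state, with no minimum between them. On average the four forming and breaking bonds stand at 22% of their change in bond order at the transition state, and the transition state is early.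

Which way has charge moved by this point? Partner B has given up 0.04 e of charge at the transition state, and partner A has taken up 0.04 e of charge at the transition state.

The energies come next, and unless something else is named, barriers are counted from the complex of the two partners and given in electronic energy, in the gas phase, at ωB97M-V/def2-TZVP//B3LYP-D3(BJ)/def2-SVP. What does it cost to bend each partner into shape? The electronic distortion energy of partner A at B3LYP-D3(BJ)/def2-SVP in the gas phase, 24.3 kcal/mol, is larger than that of partner B, 15.1 kcal/mol. Against this cost stands an electronic interaction energy of -18.0 kcal/mol between the two distorted partners at the transition state at B3LYP-D3(BJ)/def2-SVP in the gas phase. The 24.3 kcal/mol of electronic energy to distort partner A, the 15.1 kcal/mol of electronic energy to distort partner B and the electronic interaction energy of -18.0 kcal/mol between them add up to the barrier of 21.4 kcal/mol in electronic energy above the separated molecules at B3LYP-D3(BJ)/def2-SVP in the gas phase.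

How high is the climb from the complex? The calculation gives a barrier of 32.5 kcal/mol at ωB97M-V/def2-TZVP//B3LYP-D3(BJ)/def2-SVP in the gas phase, in electronic energy, above the complex of the two partners. Where does the step end? It ends with a reaction energy of -94.7 kcal/mol at ωB97M-V/def2-TZVP//B3LYP-D3(BJ)/def2-SVP in the gas phase, in electronic energy, between the minima at the two ends of the path.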